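The cyano member is drawn as `N#C[C:4](C#N)=[CH:2][CH2:1][N:8]=[N+:6]=[N-:5]>>N#C[C:4](C#N)([CH:2]=[CH2:1])[N:5]=[N+:6]=[N-:8]`, and the isopropyl member as `CC(C)[C:4](C(C)C)=[CH:2][CH2:1][N:8]=[N+:6]=[N-:5]>>CC(C)[C:4](C(C)C)([CH:2]=[CH2:1])[N:5]=[N+:6]=[N-:8]`. The two reactions drawn here belong to one class: read from left to right, each is a [3,3]-sigmatropic shift of an allylic azide (Winstein rearrangement).

The single change between the two structures lies on C4: the cyano member carries two cyano groups there, and the isopropyl member carries two isopropyl groups. The remaining atoms of the two reactants are identical. Each reactant has a methylene carbon, C1, that bears the azide chain through N8. C1 is joined to C2, which carries one hydrogen, and C2 is joined to C4 by a double bond. The chain runs from N8 through N6 to N5, its terminal atom. The drawn changes are the same in both members. The bond N5-C4 forms, and the bond N8-C1 breaks. C1-C2 rises to a double bond, and C2-C4 drops to a single bond. The varied groups therefore stand directly on a reacting atom, the carbon that gains the azide chain. Each product is a tertiary allylic azide. Its C4 bears the two groups of its member, the chain through N5, and a vinyl group made up of C2 and a methylene end, C1. N8 is the terminal atom of the chain in the product.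

Each structure is the one optimised at B3LYP-D3(BJ)/def2-SVP, whatever the level of its energy; either member's barrier starts from the reactant at its lowest located minimum; gaps of 1.0 kcal/mol or less are left uncalled; the numbers compared are electronic energies in the gas phase. For the cyano member the barrier at B3LYP-D3(BJ)/def2-SVP is 32.3 kcal/mol, for the isopropyl member it is 23.3 kcal/mol: the isopropyl member has the lower one, by 9.0 kcal/mol. At B3LYP-D3(BJ)/def2-TZVP the barrier is 30.7 kcal/mol for the cyano member and 21.7 kcal/mol for the isopropyl member; the isopropyl member's is the lower by 9.0 kcal/mol. The barriers move by -1.6 kcal/mol for the cyano member and by -1.6 kcal/mol for the isopropyl member between B3LYP-D3(BJ)/def2-SVP and B3LYP-D3(BJ)/def2-TZVP: taken as the isopropyl member's barrier less the cyano member's, the gap is -9.0 kcal/mol before the change and after, no move to the tenth. Among 106 counted pairs that 82 reactions of the class form, the same change of level moves a barrier by 2.3 kcal/mol in the median and a pair's gap by 0.4 kcal/mol, sizes without sign; eight of ten gaps move by 0.9 kcal/mol or less; where the gap is called at B3LYP-D3(BJ)/def2-SVP, in 92 pairs, the order holds at B3LYP-D3(BJ)/def2-TZVP in 86, turns in none and is too close to call in 6; this pair is one of those counted. Where a further pair of the class comes in, the gap at B3LYP-D3(BJ)/def2-SVP carries over to B3LYP-D3(BJ)/def2-TZVP as it is, within 0.9 kcal/mol in eight cases of ten; against a gap's 0.4 kcal/mol, a barrier's own median move is 2.3 kcal/mol: twice as much or more; these numbers leave aside how near either level comes to the truth. With 0.0 kcal/mol, the move of this pair's gap lies within the 0.9 kcal/mol that eight of ten keep; the order of the two holds, with the isopropyl member the lower at B3LYP-D3(BJ)/def2-SVP as at B3LYP-D3(BJ)/def2-TZVP.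

How often such an estimate holds was counted on some computed cases of the class; for further cases it may hold less often.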